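Faced with `c1cccc(COc2ccc(cc2)/[CH:2]=[CH:3]/[C:9](=O)CC[C@@H]2C(C)(CCC=C2C)C)c1.C[S-:1]>>c1cc([C@H:2](/[CH:3]=[C:9](/[O-])CC[C@H]2C(C)=CCCC2(C)C)[S:1]C)ccc1OCc1ccccc1`, the forecaster reasoned that the charge should move through C3 onto the oxygen on C9. This is a conjugate addition of a thiolate to an unsaturated carbonyl compound.

The drawing shows what has to change. C9 is a ketone carbon, and it stands next to the double bond between C3 and C2. C2 carries a benzene ring with a benzyloxy group in the para position. In the product C2-S1 is a new bond, C3-C2 and the carbonyl bond drop to single bonds and C9-C3 becomes a double bond, and the negative charge sits on the oxygen on C9.

How high should the barrier be? The forecaster judged that this addition should be less easy than one to a simple vinyl ketone. It reasoned that the ring on C2 should donate electron density into the enone. It expected attack at C2 to give up the extended conjugation, and it thought that the benzyloxy donor should make C2 somewhat less electrophilic. The forecaster pictured the anion bound to the polarised enone and to acidic hydrogens in the reactant. It reasoned that part of this binding should be given up when the sulfur moves to C2. It reasoned as well that the anion should have nothing to shed in the gas phase, and it thought that this should help.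

And the bond to sulfur? The forecaster reasoned that the large sulfur should keep its forming bond to C2 long at the saddle point. It expected that length to lie well beyond a normal single bond.

Both energies and geometries come from OrbMol v2, a neural network potential. The potential approximates ωB97M-V/def2-TZVPD. Energies and geometries both carry a correction from a small network trained on similar steps at the potential's target DFT level. The zero is the complex of both partners, with gas-phase electronic energy. For this addition the calculation yields a barrier of 9.1 kcal/mol. The blind guess of 8.0 kcal/mol for the barrier came out 1.1 kcal/mol too low. The step also carries a 4.0 kcal/mol reaction energy between the minima at either end. The start is one located arrangement of the partners, in one conformer, which need not be the lowest.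

Now the electrons and the bonds. GFN2-xTB supplied charges and Wiberg bond orders. On the two partners, the methanethiolate has given up electron density at the saddle point, and the substrate has taken up electron density at the saddle point. Turning to the bonds themselves, the computation yields C2-S1 with a bond order of 0.34 at the saddle, C3-C2 with a bond order of 1.49 and C9-C3 with a bond order of 1.23.

That leaves the length of the new bond to sulfur. The optimised structures have C2-S1 measuring 1.88 Å at the product end of the path and C2-S1 at 2.44 Å at the saddle point. The forecast of 2.45 Å for C2-S1 proved 0.01 Å too long. The saddle point lies below the separated partners.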